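The reactant is `C[Se@:10](=[O:1])[C:8]1([CH2:4]c2ccccc2)CC[CH2:3]1`. The molecule holds a four-membered carbon ring, and a benzyl group hangs from that ring. The ring carbon C8 carries selenium as Se10 and also the benzyl group. Se10 in turn carries a methyl group and the oxygen O1. Two kinds of carbon stand next to C8: the ring carbon C3 with its hydrogen H3, and the benzylic carbon C4 with its hydrogen H4, which is bound to the phenyl group.

Which hydrogen can O1 reach for? Both are on offer, and this gives a fork. In path 2, `C[Se@:10](=[O:1])[C:8]1(Cc2ccccc2)CC[CH2:3]1>>C[Se:10][OH:1].c1ccc(C[C:8]2=[CH:3]CC2)cc1`, O1 takes H3 from C3. H3-C3 breaks, H3-O1 forms and C8-Se10 breaks in the same step. C3-C8 rises to a double bond inside the ring, and O1-Se10 drops to a single bond. In path 1, `C[Se@:10](=[O:1])[C:8]1([CH2:4]c2ccccc2)CCC1>>C[Se:10][OH:1].c1ccc([CH:4]=[C:8]2CCC2)cc1`, O1 takes H4 from C4. H4-C4 breaks, H4-O1 forms and C8-Se10 breaks in the same step. O1-Se10 drops to a single bond, C4-C8 rises to a double bond outside the ring, and the phenyl group sits on C4 of that double bond. The selenium fragment that leaves is the same on both paths.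

From the structures one would expect the two hydrogens to behave differently. The forecaster reasoned that H4 would be the more easily removed hydrogen. It thought that the phenyl ring would take up the negative character developing at C4. Conjugation with the phenyl group should also help the forming double bond at the transition state. The forecaster reasoned that the freely rotating benzylic carbon could bring H4 into place at small expense. The forecaster argued that H3 on the puckered ring would reach the cyclic arrangement with the selenoxide only in an awkward geometry. A double bond starting to form inside the small ring should be a further burden at the transition state. The forecaster expected that path 1 would have the lower barrier and guessed a figure for the gap.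

Unless something else is named, barriers are counted from the reactant at its lowest located minimum and given in electronic energy, in the gas phase, at ωB97M-V/def2-TZVP//B3LYP-D3(BJ)/def2-SVP. Concerning the order of the two barriers, the blind forecast that path 1 would have the lower barrier holds: the barrier in electronic energy above the reactant at its lowest located minimum at ωB97M-V/def2-TZVP//B3LYP-D3(BJ)/def2-SVP in the gas phase on path 2, 27.4 kcal/mol, is higher than that on path 1, 25.8 kcal/mol. The blind forecast of 5.0 kcal/mol for the gap by which path 1 would lie below the other, both barriers taken in electronic energy above the reactant at its lowest located minimum at ωB97M-V/def2-TZVP//B3LYP-D3(BJ)/def2-SVP in the gas phase, came out 3.4 kcal/mol too large.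

Path 1 is favoured over path 2, of the paths computed, and the barrier in electronic energy above the reactant at its lowest located minimum at ωB97M-V/def2-TZVP//B3LYP-D3(BJ)/def2-SVP in the gas phase of path 1 lies 1.6 kcal/mol below that of path 2.

What do the two transition states look like? By bond order is meant the Wiberg bond order in the IAO basis, at B3LYP-D3(BJ)/def2-SVP. Path 2 shows lengths of 1.28 Å for H3-O1 and 1.33 Å for H3-C3 and 2.52 Å for C8-Se10 at the transition state of path 2. In terms of bond order, H3-O1 has covered 48% of the way to its product bond order; H3-C3 has covered 49% of the way to its product bond order; C8-Se10 has covered 50% of the way to its product bond order. For the bonds to the hydrogen in transfer, H3-C3 and H3-O1 are about equally far along at the transition state of path 2.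

Path 1 shows lengths of 1.30 Å for H4-O1 and 1.31 Å for H4-C4 and 2.49 Å for C8-Se10 at the transition state of path 1. Its bond orders tell this: H4-O1 has covered 45% of the way to its product bond order; H4-C4 has covered 48% of the way to its product bond order; C8-Se10 has covered 46% of the way to its product bond order. Turning again to the hydrogen in transfer, at the transition state of path 1, H4-C4 and H4-O1 are about equally far along.

How do the two saddle points compare? For the bond to selenium, the share of its change in bond order that C8-Se10 has made at the transition state of path 2, 50%, and that at the transition state of path 1, 46%, are about the same. As to position along the path, the transition state is central in both paths.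

Where do the separated products stand? In the calculation, the reaction energy in electronic energy between the separate, relaxed molecules of the two sides at ωB97M-V/def2-TZVP//B3LYP-D3(BJ)/def2-SVP in the gas phase on path 1, 2.5 kcal/mol, is lower than that on path 2, 6.5 kcal/mol.

A second pair of barriers completes the comparison: the barrier in electronic energy above the reactant at its lowest located minimum at B3LYP-D3(BJ)/def2-SVP in the gas phase on path 2, 19.7 kcal/mol, is higher than that on path 1, 18.3 kcal/mol.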